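On seeing the two structures, the forecaster thought of a cycloaddition that should close two new bonds in a single step. Let me put the molecules in front of you before we go on: partner A is `[O-:2][N+:5]#[C:9]c1ccc(F)cc1`, which bears O2, N5 and C9, and partner B is `C[C:3]1=[CH:8]C1`, which bears C3 and C8. Read the drawings with me. In partner A the oxygen O2 carries a formal negative charge, N5 a formal positive one, and C9 is attached to the ring that bears fluorine at its far end. In partner B the double bond lies inside a three-membered ring; C3 carries the methyl group and C8 carries a hydrogen. The product `C[C@@:3]12C[C@@H:8]1[C:9](c1ccc(F)cc1)=[N:5][O:2]2` has a new bond C9-C8 and a new bond O2-C3.

How high did the forecaster expect the climb to be? The forecaster reasoned that the small ring of partner B should make it an unusually reactive partner, so the barrier was expected to be low for a cycloaddition of this type. It also expected a great deal of energy to be set free. The forecaster argued that such a reaction should pass its transition state early, with both forming bonds expected to be still long. As for the two lengths, the forecaster assumed that the carbon-carbon contact would be the tighter of the two. It reasoned that the methyl group would hold back the closure at oxygen.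

Now to the calculation, geometry first. What does the saddle point look like? The reacting atoms form a ring of five atoms there. For the carbon-carbon contact the optimised structure has a C9-C8 distance of 2.28 Å at the transition state, against a C9-C8 distance of 1.49 Å at the product end of the path. The blind forecast of 2.25 Å for C9-C8 at the transition state is 0.03 Å shorter than the calculated value and counts as a hit. And the contact at oxygen? Here you find an O2-C3 distance of 2.46 Å, and the same pair of atoms ends with an O2-C3 distance of 1.42 Å at the product end of the path. On this second length, the blind forecast of 2.45 Å for O2-C3 at the transition state is 0.01 Å shorter than the calculated value and counts as a hit.

How far have the bonds come in terms of bond order? A word on definitions: charges are IAO charges and bond orders are Wiberg bond orders in the IAO basis, at B3LYP-D3(BJ)/def2-SVP. By that count, C9-C8 has covered 23% of the way to its product bond order at the transition state, and O2-C3 has covered 16% of the way to its product bond order. On average the two forming bonds stand at 20% of their change in bond order. Where on the path does that put the saddle point? The blind forecast that the transition state would be early holds: the saddle point is early.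

That leaves the energy. Keep one convention in mind: unless something else is named, an energy here is an electronic energy at ωB97X-D/def2-TZVP on geometries from B3LYP-D3(BJ)/def2-SVP in the gas phase, and a barrier is counted from the separated molecules. You can take the climb apart into what it costs to bend each partner and what the bent partners get back from each other: the 13.4 kcal/mol of electronic energy to distort partner A, the 4.5 kcal/mol of electronic energy to distort partner B and the electronic interaction energy of -12.2 kcal/mol between them add up to the barrier of 5.7 kcal/mol in electronic energy above the separated molecules at B3LYP-D3(BJ)/def2-SVP in the gas phase. The end of the path is marked by a -71.0 kcal/mol reaction energy in electronic energy between the separate, relaxed molecules of the two sides at ωB97X-D/def2-TZVP//B3LYP-D3(BJ)/def2-SVP in the gas phase. How high is the climb at the level that counts for us? The calculation finds a barrier in electronic energy above the separated molecules at ωB97X-D/def2-TZVP//B3LYP-D3(BJ)/def2-SVP in the gas phase that comes to 11.8 kcal/mol. Against that number, the blind forecast of 6.0 kcal/mol for the barrier in electronic energy above the separated molecules at ωB97X-D/def2-TZVP//B3LYP-D3(BJ)/def2-SVP in the gas phase lies 5.8 kcal/mol under the calculated value.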